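Which bonds have to be made and broken, and between which labelled atoms, in `CC[CH:2]=[C:6]=O.O=[C:8]=[CH:3]Cl>>CC[C@@H:2]1[C:6](=O)[C@@H:3](Cl)[C:8]1=O`?

The step drawn here, read from left to right, is a [2+2] cycloaddition of two ketenes to a cyclobutane-1,3-dione.

What are the two molecules? On the left stands `CC[CH:2]=[C:6]=O`, ethylketene: C2 bears one hydrogen and an ethyl group and is double-bonded to C6, and C6 carries a double bond to oxygen. Beside it stands `O=[C:8]=[CH:3]Cl`, chloroketene: C3 bears one hydrogen and a chlorine atom and is double-bonded to C8, and C8 carries a double bond to oxygen.

Which bonds are new? Two bonds form, and each joins one molecule to the other. C2-C8 forms between the ethyl-bearing carbon of ethylketene and the carbonyl carbon of chloroketene. C6-C3 forms between the carbonyl carbon of ethylketene and the chlorine-bearing carbon of chloroketene. The pairing is crosswise: each substituted carbon meets the carbonyl carbon of the other molecule.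

Which bonds change and stay in place? C2-C6 drops to a single bond, and C3-C8 drops to a single bond. Neither is lost: these atoms stay joined. The two carbon-oxygen double bonds stand as drawn on both sides of the arrow.

What does the product hold that the two molecules lacked? What is new in `CC[C@H:2]1[C:8](=O)[C@H:3](Cl)[C:6]1=O` is its four-membered ring of C2, C6, C3 and C8. The two ketone groups stand at C6 and C8, the ethyl group and a hydrogen at C2, the chlorine atom and a hydrogen at C3, and the drawing defines the configuration at C2 and at C3.

In this class two molecules meet at the saddle point; level, geometries and harmonic frequencies: B3LYP-D3(BJ)/def2-SVP, gas phase; both barriers count from the separated molecules. The energy that vibrations keep at absolute zero, the zero-point energy, differs between starting point and saddle point: that difference is added. The barrier goes from 7.1 kcal/mol in electronic energy to 8.7 kcal/mol with zero-point energy: by +1.6 kcal/mol. Four in five of 99 counted reactions of the class show a correction from +0.7 kcal/mol to +1.7 kcal/mol, median +1.2 kcal/mol. Adding 1.2 kcal/mol to the electronic barrier of each of these reactions gave the one with zero-point energy to within 0.5 kcal/mol in at least four cases in five: the margin to keep. Here: 7.1 kcal/mol plus 1.2 kcal/mol makes 8.3 kcal/mol, against 8.7 kcal/mol computed: 0.4 kcal/mol apart, inside the margin.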